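Study notes, one step to keep straight: `Br[C:9]#[N+:5][O-:8].C[C@H](Br)[CH:7]=[O:4]>>C[C@H](Br)[C@@H:7]1[O:8][N:5]=[C:9](Br)[O:4]1`. Bonds to make: C9-O4 and O8-C7. Nothing is drawn as breaking outright, but the drawing changes two bonds on the way to the product: C9-N5 goes from triple to double, and O4-C7 drops to a single bond. So O4, the carbonyl oxygen, ends up on C9, which keeps its bromine. O8, the negatively charged oxygen of the reactant, ends up on C7, which keeps its hydrogen and the bromine-bearing side chain. Walking around the product, C7, O8, N5, C9 and O4 make a ring of five atoms, and the formal charges on N5 and O8 are gone.

The step drawn here, read from left to right, is a 1,3-dipolar cycloaddition of a nitrile oxide to a carbonyl group.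

Open points for me. How high is the saddle point above the two separated molecules? How far does that number move when the level of theory changes and the geometries stay put? And where does the step end up in energy? One saddle point can carry several correct barriers, so I pin down the convention before writing any of them. For these notes, energies are given in electronic energy at ωB97M-V/def2-TZVP//B3LYP-D3(BJ)/def2-SVP in the gas phase, unless something else is named, and a barrier is counted from the separated molecules.

On that footing, the calculation gives a barrier of 10.6 kcal/mol in electronic energy above the separated molecules at ωB97M-V/def2-TZVP//B3LYP-D3(BJ)/def2-SVP in the gas phase.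

Now I keep the structures and change only the level of theory. Side by side, on the geometries optimised at B3LYP-D3(BJ)/def2-SVP, the saddle point's and those of the minima on both sides, the barrier in electronic energy above the separated molecules in the gas phase comes to 8.8 kcal/mol at B3LYP-D3(BJ)/def2-SVP, 14.1 kcal/mol at M06-2X/def2-TZVP, 10.3 kcal/mol at PBE0-D3(BJ)/def2-TZVP, 14.3 kcal/mol at ωB97X-D/def2-TZVP and 10.6 kcal/mol at ωB97M-V/def2-TZVP.

Three of these also go down as shifts, one line each for later. First, set against B3LYP-D3(BJ)/def2-SVP, PBE0-D3(BJ)/def2-TZVP//B3LYP-D3(BJ)/def2-SVP raises the barrier, counted from the separated molecules, by 1.5 kcal/mol, both in electronic energy in the gas phase. Second, set against B3LYP-D3(BJ)/def2-SVP, M06-2X/def2-TZVP//B3LYP-D3(BJ)/def2-SVP raises the barrier, counted from the separated molecules, by 5.3 kcal/mol, both in electronic energy in the gas phase. Third, set against B3LYP-D3(BJ)/def2-SVP, ωB97X-D/def2-TZVP//B3LYP-D3(BJ)/def2-SVP raises the barrier, counted from the separated molecules, by 5.5 kcal/mol, both in electronic energy in the gas phase.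

Last open point: the ring itself, at the far end of the path.

The step has a reaction energy of -30.5 kcal/mol in electronic energy between the minima at the two ends of the path at B3LYP-D3(BJ)/def2-SVP in the gas phase. The path also has a reaction energy of -40.7 kcal/mol in electronic energy between the minima at the two ends of the path at ωB97M-V/def2-TZVP//B3LYP-D3(BJ)/def2-SVP in the gas phase.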